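`[H]/N=[C:5]1/[CH2:4][O:7][NH:3][CH:9]1O`

At the saddle point the reacting atoms form a ring of five: C4, C5, C9, N3 and O7. These are the atoms among which every bond cleavage of the step takes place.

What does the reactant look like? It is `[H]/N=[C:5]1/[CH2:4][O:7][NH:3][CH:9]1O`, a cycle in which C4 is a methylene group joined to O7 and to C5. C5 carries an imine nitrogen outside the cycle, and C9 carries a hydroxyl group.

Which bonds have to go? C4-O7 breaks, and C9-C5 breaks. With these two links cut, the cycle falls into two fragments.

What are the fragments? One is `[H]/[O+]=[CH:9]\[NH:3][O-:7]`, which keeps C9, N3 and O7 in a chain; as drawn, it has a negative formal charge on O7 and a positive one on the oxygen at C9, and the bond from C9 to that oxygen rises to a double bond. The other is `N=[C:5]=[CH2:4]`, in which C4-C5 rises to a double bond.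

Where do the geometries come from? The saddle point and the minima on both sides of it were optimised at B3LYP-D3(BJ)/def2-SVP in the gas phase; each other level is a single point on these structures.

How are the energies counted? By this convention: what follows is electronic energy at B3LYP-D3(BJ)/def2-SVP in the gas phase wherever nothing else is named, with each barrier counted from the minimum at the reactant end of the path.

How high is the barrier, and what do the other two levels make of it? In the calculation, with the saddle point and the minima on both sides kept as optimised at B3LYP-D3(BJ)/def2-SVP, the barrier in electronic energy above the minimum at the reactant end of the path in the gas phase comes to 50.3 kcal/mol at B3LYP-D3(BJ)/def2-SVP, 51.1 kcal/mol at B3LYP/def2-SVP and 60.6 kcal/mol at ωB97M-V/def2-TZVP.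

What does the step cost from one end of the path to the other? The geometry's own level yields a 21.1 kcal/mol reaction energy in electronic energy between the minima at the two ends of the path at B3LYP-D3(BJ)/def2-SVP in the gas phase. Leaving out the dispersion term, one finds a 19.8 kcal/mol reaction energy in electronic energy between the minima at the two ends of the path at B3LYP/def2-SVP//B3LYP-D3(BJ)/def2-SVP in the gas phase. The third level comes to a 26.3 kcal/mol reaction energy in electronic energy between the minima at the two ends of the path at ωB97M-V/def2-TZVP//B3LYP-D3(BJ)/def2-SVP in the gas phase.

What does the dispersion term do to the barrier? Computed for this saddle point, at B3LYP-D3(BJ)/def2-SVP, in electronic energy, the D3(BJ) dispersion term moves the barrier, counted from the minimum at the reactant end of the path, by 0.8 kcal/mol, which counts as about the same.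

And how does the barrier move on going to the third level? Here, in electronic energy in the gas phase, the change from B3LYP-D3(BJ)/def2-SVP to ωB97M-V/def2-TZVP//B3LYP-D3(BJ)/def2-SVP raises the barrier, counted from the minimum at the reactant end of the path, by 10.3 kcal/mol.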